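In each of the two reacting molecules, one carbon of the reacting pair bears an ethyl group and a hydrogen, while its neighbour bears a doubly bonded oxygen and has no other substituent. One molecule of ethylketene, `CC[CH:2]=[C:1]=O`, carries the ethyl group and the hydrogen on C2 and the oxygen on C1. C2 and C1 are joined by a double bond, and C1 is also double-bonded to its oxygen. The other molecule, `CC[CH:6]=[C:9]=O`, is the same compound with different labels: C6 stands in the place of C2, and C9 in the place of C1.

As drawn, C2 and C6 each have three neighbours, and C1 and C9 each have two. Two bonds form between the molecules, C2-C9 and C1-C6, and each joins the ethyl-bearing carbon of one molecule to the oxygen-bearing carbon of the other. C2-C1 drops to a single bond, and C6-C9 drops to a single bond. Both carbon-oxygen double bonds remain in the drawn product, and the atoms of the ethyl groups change none of their bonds.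

The product, `CC[C@H:2]1[C:1](=O)[C@H:6](CC)[C:9]1=O`, contains a ring of four carbon atoms. Every atom of both reactants appears in this one molecule. Around the ring, the atoms stand in the order C2, C1, C6, C9. Each ethyl group remains on its original carbon, so C2 and C6 each hold an ethyl group and a hydrogen, and each now has four neighbours. C1 and C9 are the ring's carbonyl carbons, each with its own oxygen and three neighbours. C2 and C6 are separated by C1 on one side and C9 on the other, and the drawn product specifies the configuration at both.

A card of this reaction's class is counted over 40 reactions that we have computed ourselves, each with a path that joins its two ends; each is, as drawn, a [2+2] cycloaddition of two ketenes to a cyclobutane-1,3-dione; all of them pair two ketenes with at most one group each. A barrier counts from the separated molecules; all energies are electronic, at ωB97M-V/def2-TZVP//B3LYP-D3(BJ)/def2-SVP in the gas phase. Eight of ten barriers of the card lie between 8.6 kcal/mol and 20.6 kcal/mol; the median is 16.1 kcal/mol. How far such an estimate carries, the members show: left out in turn and given the median of the others, they are missed by 4.3 kcal/mol on the mean; for 25% of them the estimate lies within two kcal/mol. Left out in its turn, this reaction is given 15.8 kcal/mol. Calculated, the barrier is 17.8 kcal/mol. That lies inside the span of the card's middle eight tenths. The estimate missed by 2.0 kcal/mol, too low; that is smaller than the card's mean error of 4.3 kcal/mol. At the saddle point, for C2-C9 the card's middle eight tenths run from 1.70 Å to 1.91 Å, the card's estimate is 1.76 Å, the calculated length 1.70 Å; for C1-C6 the card's middle eight tenths run from 2.57 Å to 2.84 Å, the card's estimate is 2.71 Å, the calculated length 2.69 Å. By how far its bonds have changed, this is a central transition state.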